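Look at this reaction with me: `[cH:9]1[cH:2]c(Br)c2c(C=C(C(C)=O)[C@H](C)O2)[c:3]1OC.F[C:6](F)F>>C1C2=C(O[C@@H](C)C=1C(=O)C)C(=[CH:2][C@H:9]([C:6](F)(F)F)[C:3]2OC)Br`. The forecaster thought that the trifluoromethyl radical would be strongly electrophilic and highly reactive. It reasoned that the new carbon-carbon bond would be strong.

Now read the drawing for yourself. C6 is the radical carbon and carries three fluorines. C9 carries a hydrogen and sits in the six-membered ring between C2 and C3, and C3 bears the methoxy group. In the product, C9 is bonded to C6, C2, C3 and its hydrogen. In kind, the step is an attack of a small carbon radical at a carbon of a six-membered aromatic ring.

What should that mean for the energy of the step? The forecaster concluded that the step should be clearly exothermic, even after the loss of aromatic stabilisation. And what about the transition state? The forecaster inferred that it should be early, with a long forming bond.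

How should you judge the height of the barrier? The forecaster reasoned by comparison with addition to plain benzene. It assumed that the oxygen of the methoxy group would enrich C9 by donation. It thought that charge flowing from the electron-rich ring to the radical would lower the barrier further. The forecaster expected a forming bond typical of an early radical addition.

Now for the calculation: the measure is gas-phase electronic energy, from the isolated molecules. Both energies and geometries are those of a neural network potential named OrbMol v2.

How high is the climb? The calculation shows a barrier of 2.2 kcal/mol. The blind forecast of 2.5 kcal/mol for the barrier lies 0.3 kcal/mol over the calculated value. The path started from a single initial conformer.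

And the energy of the whole step? Next comes a reaction energy of -22.0 kcal/mol, between the isolated, relaxed molecules of the two sides.

What about the two ring bonds at the attacked carbon? You can read a C3-C9 distance of 1.39 Å at the path's reactant end and a C9-C2 distance of 1.39 Å at the path's reactant end. Beside them stand a C3-C9 distance of 1.41 Å at the transition state and a C9-C2 distance of 1.42 Å at the saddle. Then come a C3-C9 distance of 1.50 Å at the end of the path and a C9-C2 distance of 1.50 Å in the path's last minimum.

Now turn to the bond that forms. You find C9-C6 of length 1.54 Å at the product end of the path and a C9-C6 distance of 2.18 Å at the saddle. The guess of 2.38 Å for C9-C6 is 0.20 Å longer than the calculated value. The potential mimics ωB97M-V with def2-TZVPD. A fit to DFT on like steps raised the energy of the separated reactants by four tenths of a kcal/mol.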